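Start with what the drawing holds: `C[Si](C)(C)C[N+:1](=[CH2:7])[CH-:8]/[CH:4]=[CH:2]/C>>C[Si](C)(C)C[N:1]1[CH2:7][C@@H:2](C)[CH:4]=[CH:8]1`. N1 carries a trimethylsilylmethyl group and is bonded to the methylene end C7 and to C8. C8 bears one hydrogen and links through C4 to C2, and C2 carries a methyl group. The step drawn here, read from left to right, is a 1,5-electrocyclisation of a C-vinyl azomethine ylide. By bond order is meant the Wiberg bond order in the IAO basis, by charge the IAO charge, at B3LYP-D3(BJ)/def2-SVP.

What must change? The new bond is C7-C2. The product holds a five-membered ring. In the drawing, N1-C7 drops to a single bond, C4-C2 drops to a single bond, and C8-C4 rises to a double bond. That much is bookkeeping, and it leaves the real questions open. How far apart are C7 and C2 at the saddle point? How much of the new bond exists there? Do the neighbouring bonds keep pace, or does the path pause somewhere?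

The optimised structure has C7-C2 measuring 2.43 Å at the transition state and a bond order of 0.45 for C7-C2. How far along is that? C7-C2 has covered 34% of the way to its product bond order, and the saddle point is early. And the neighbouring bonds? At this point the calculation has a bond order of 1.26 for N1-C7 at the transition state, a bond order of 1.40 for C4-C2 and a bond order of 1.51 for C8-C4. Is there a pause, then? Along the path the bonds change in one stage.

Does charge shift at the two ends of the forming bond on the way to the saddle point? One end shows a charge of -0.37 e on C7 at the reactant end of the path and a charge of -0.29 e on C7 at the transition state. The other end shows a charge of -0.18 e on C2 at the reactant end of the path and a charge of -0.17 e on C2 at the transition state.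

Only now comes the question of energy. Energies are given in free energy (low modes after Grimme, 1 M) at B3LYP-D3(BJ)/def2-TZVP//B3LYP-D3(BJ)/def2-SVP in the gas phase and a barrier is counted from the reactant at its lowest located minimum, unless something else is named. How high is the climb? The calculation arrives at a 12.8 kcal/mol barrier at B3LYP-D3(BJ)/def2-TZVP//B3LYP-D3(BJ)/def2-SVP in the gas phase, in free energy (low modes after Grimme, 1 M), above the reactant at its lowest located minimum. And where does the step end? It ends with a -28.1 kcal/mol reaction energy at B3LYP-D3(BJ)/def2-TZVP//B3LYP-D3(BJ)/def2-SVP in the gas phase, in free energy (low modes after Grimme, 1 M), between the reactant and the product, each at its lowest located minimum. On the same geometries the more reliable ωB97M-V/def2-TZVP gives this step a reaction energy of -38.4 kcal/mol in free energy.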